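`C[c:8]1nc[cH:9][n:2][n:3]1.COc1cccc([C:6]#[CH:7])c1`

Start with what sits on the reacting atoms, as drawn: a methyl group on C8 and a hydrogen on C9 of the ring partner, an aryl group on C6 and a hydrogen on C7 of the alkyne: `C[c:8]1nc[cH:9][n:2][n:3]1.COc1cccc([C:6]#[CH:7])c1>>COc1cccc(-[c:6]2[c:8](C)nc[cH:9][cH:7]2)c1.[N:2]#[N:3]`. As drawn, from left to right, this step is a Diels-Alder reaction of a triazine or pyridazine with an alkyne in which dinitrogen leaves in the same kinetic step. From the saddle point the path followed at this level leads down to the aromatic ring and dinitrogen and passes the bicyclic adduct's geometry without stopping at a minimum.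

The triazine ring has six atoms, three of them nitrogen. C8 lies between N3 and the unlabelled ring nitrogen. C9 is bonded to N2, and N2 is bonded to N3, so the two neighbouring nitrogens bridge C8 and C9 along one edge of the ring. The unlabelled nitrogen and an unlabelled carbon bearing one hydrogen bridge them along the other edge. The alkyne is terminal: C7 is its end carbon, and C6 is bonded to a benzene ring that has a methoxy group meta to the alkyne. C8-C6 forms, which joins the methyl-bearing carbon to the aryl-bearing carbon. C9-C7 forms, which joins the two hydrogen-bearing carbons. C8-N3 breaks and N2-C9 breaks, which frees N2 and N3 from the ring as dinitrogen, a molecule with a triple bond between them. The triple bond C6-C7 of the alkyne becomes a bond of the new ring. That new ring is a pyridine, in which C8 bears the methyl group and the ring nitrogen, C6 bears the aryl group, and C7 and C9 each bear a hydrogen.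

Counted from the separated molecules: electronic energies, gas phase, geometries from B3LYP-D3(BJ)/def2-SVP throughout. At B3LYP-D3(BJ)/def2-SVP this step's barrier is 18.2 kcal/mol, at ωB97M-V/def2-TZVP 23.8 kcal/mol: a move by +5.6 kcal/mol. In its class the 296 steps computed alike have a median move of +4.1 kcal/mol; eight of ten moves range from +3.0 kcal/mol to +6.4 kcal/mol: this step lies inside that span. Add the class's median to a barrier at B3LYP-D3(BJ)/def2-SVP: in eight of ten or more of these steps the sum lay within 2.3 kcal/mol of the barrier at ωB97M-V/def2-TZVP; on a next step of the class allow for as much. Before anything is added, this step's two barriers stand 5.6 kcal/mol apart; the sum with the median, 22.3 kcal/mol, is 1.5 kcal/mol off, within the allowance. None of the 296 steps counted is this step.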